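Three bonds have to form or break in `N#Cc1cccc[c:4]1[C:7](=O)[N:2]=[N+:9]=[N-:5]>>N#Cc1cccc[c:4]1[N:2]=[C:7]=O.[N:9]#[N:5]`: C4-N2 forms, while C4-C7 and N2-N9 break. The step drawn here, read from left to right, is a Curtius rearrangement. Read from the structures, the ring carbon C4 gives up the carbonyl carbon C7 and takes on N2, and the cyano group stands on the ring carbon next to C4. N2 stays on C7, and C7-N2 rises to a double bond. N9 and N5 leave joined by a triple bond, as `N#N`.

The saddle point and the minima on both sides were optimised at B3LYP-D3(BJ)/def2-SVP, and every other level named here is a single point on those structures. How high is the barrier, what is the reaction energy, and how far do these two numbers differ from level to level? The setting, unless another is named: electronic energy, B3LYP-D3(BJ)/def2-SVP, the gas phase, with a barrier measured from the reactant at its lowest located minimum. For `N#Cc1ccccc1C(=O)N=[N+]=[N-]` the calculation arrives at a barrier that comes to 38.5 kcal/mol in electronic energy above the reactant at its lowest located minimum at B3LYP-D3(BJ)/def2-SVP in the gas phase. The step to `N#Cc1ccccc1N=C=O` and `N#N` comes out with a -48.5 kcal/mol reaction energy in electronic energy between the separate, relaxed molecules of the two sides at B3LYP-D3(BJ)/def2-SVP in the gas phase.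

What do the same structures give once the basis set alone is changed? This single point yields a barrier that comes to 31.4 kcal/mol in electronic energy above the reactant at its lowest located minimum at B3LYP-D3(BJ)/def2-TZVP//B3LYP-D3(BJ)/def2-SVP in the gas phase, beside a -53.3 kcal/mol reaction energy in electronic energy between the separate, relaxed molecules of the two sides at B3LYP-D3(BJ)/def2-TZVP//B3LYP-D3(BJ)/def2-SVP in the gas phase. Set against B3LYP-D3(BJ)/def2-SVP, B3LYP-D3(BJ)/def2-TZVP//B3LYP-D3(BJ)/def2-SVP lowers the barrier, counted from the reactant at its lowest located minimum, by 7.1 kcal/mol; both barriers are in electronic energy in the gas phase.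

Two further levels have their functional in common and differ in basis set. One of them returns a barrier that comes to 35.4 kcal/mol in electronic energy above the reactant at its lowest located minimum at M06-2X/6-31G(d)//B3LYP-D3(BJ)/def2-SVP in the gas phase, with a -53.7 kcal/mol reaction energy in electronic energy between the separate, relaxed molecules of the two sides at M06-2X/6-31G(d)//B3LYP-D3(BJ)/def2-SVP in the gas phase. Set against B3LYP-D3(BJ)/def2-SVP, M06-2X/6-31G(d)//B3LYP-D3(BJ)/def2-SVP lowers the barrier, counted from the reactant at its lowest located minimum, by 3.1 kcal/mol; both barriers are in electronic energy in the gas phase. The other returns a barrier that comes to 32.0 kcal/mol in electronic energy above the reactant at its lowest located minimum at M06-2X/6-311+G(d,p)//B3LYP-D3(BJ)/def2-SVP in the gas phase, with a -57.8 kcal/mol reaction energy in electronic energy between the separate, relaxed molecules of the two sides at M06-2X/6-311+G(d,p)//B3LYP-D3(BJ)/def2-SVP in the gas phase. Set against B3LYP-D3(BJ)/def2-SVP, M06-2X/6-311+G(d,p)//B3LYP-D3(BJ)/def2-SVP lowers the barrier, counted from the reactant at its lowest located minimum, by 6.5 kcal/mol; both barriers are in electronic energy in the gas phase.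

The two remaining levels keep the basis set of the geometry's own level, each with a functional of its own. What do they give for this saddle point? The step carries a barrier that comes to 43.4 kcal/mol in electronic energy above the reactant at its lowest located minimum at PBE0-D3(BJ)/def2-SVP//B3LYP-D3(BJ)/def2-SVP in the gas phase, and its two sides are separated by a -44.6 kcal/mol reaction energy in electronic energy between the separate, relaxed molecules of the two sides at PBE0-D3(BJ)/def2-SVP//B3LYP-D3(BJ)/def2-SVP in the gas phase. Set against B3LYP-D3(BJ)/def2-SVP, PBE0-D3(BJ)/def2-SVP//B3LYP-D3(BJ)/def2-SVP raises the barrier, counted from the reactant at its lowest located minimum, by 4.9 kcal/mol; both barriers are in electronic energy in the gas phase. The last single point returns a barrier that comes to 40.6 kcal/mol in electronic energy above the reactant at its lowest located minimum at ωB97X-D/def2-SVP//B3LYP-D3(BJ)/def2-SVP in the gas phase, with a -50.9 kcal/mol reaction energy in electronic energy between the separate, relaxed molecules of the two sides at ωB97X-D/def2-SVP//B3LYP-D3(BJ)/def2-SVP in the gas phase. Set against B3LYP-D3(BJ)/def2-SVP, ωB97X-D/def2-SVP//B3LYP-D3(BJ)/def2-SVP raises the barrier, counted from the reactant at its lowest located minimum, by 2.1 kcal/mol; both barriers are in electronic energy in the gas phase.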